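I start from the drawing. The reaction as written is `Clc1ccc([C:3]#[N+:9][S-:1])cc1.c1coc([C:8]#[CH:7])c1>>Clc1ccc(-[c:3]2[n:9][s:1][c:8](-c3ccco3)[cH:7]2)cc1`.

What sits on the reacting atoms? C3 carries the chlorinated benzene ring, with the chlorine opposite C3 on that ring. C3 is joined to N9 by a triple bond, and N9 is joined to S1. N9 has the formal plus charge and S1 the formal minus charge. So I have a chain of three atoms with a charged nitrogen in the middle.

Now the partner. C8 carries the furan ring, attached at the ring carbon next to the oxygen. C7 carries one hydrogen. C7 and C8 are joined by a triple bond.

On the right of the arrow stands a new ring of five atoms, with nitrogen and sulfur side by side. I walk round it: C3, N9, S1, C8, C7, and back to C3. Two bonds form: C3-C7 and S1-C8. C3-N9 and C7-C8 are drawn triple on the left and stand inside the ring on the right. The drawing shows no bond that breaks outright: atoms joined on the left stay joined on the right. The chlorine and the furan ring are drawn alike on both sides.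

The step drawn here, read from left to right, is a 1,3-dipolar cycloaddition of a nitrile sulfide to an alkyne.

That settles what I am following. To follow it, I need energies. The level is B3LYP-D3(BJ)/def2-SVP in the gas phase and the energies are given in electronic energy, unless something else is named; a barrier is counted from the complex of the two partners. I also need a measure for the bonds. The bond orders are of Wiberg's kind, in the IAO basis and the charges are IAO charges.

I keep my eye on two pairs of atoms: C3 with C7, and S1 with C8. In the calculation, 3% into the stretch of the path in which the bonds change, the electronic energy at B3LYP-D3(BJ)/def2-SVP in the gas phase stands at 13.2 kcal/mol above the complex of the two partners; C3-C7 is 2.62 Å long (bond order 0.07), S1-C8 is 2.97 Å long (0.07).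

Where does the transition state lie? The transition state comes at 22% of the stretch of the path in which the bonds change. Judged by how far the bond changes have come, the transition state is early.

I write that down and move on. How high is the barrier? The climb comes to a barrier of 15.7 kcal/mol in electronic energy above the complex of the two partners at B3LYP-D3(BJ)/def2-SVP in the gas phase. Beside it stands a barrier of 17.6 kcal/mol in electronic energy above the complex of the two partners at ωB97M-V/def2-TZVP//B3LYP-D3(BJ)/def2-SVP in the gas phase.

One more thing to fix about the route. The path runs in one stage.

Now the same two pairs once more: C3 with C7, S1 with C8. On the computed path, 99% into the stretch of the path in which the bonds change, the electronic energy at B3LYP-D3(BJ)/def2-SVP in the gas phase stands at 59.0 kcal/mol below the complex of the two partners; C3-C7 is 1.47 Å long (bond order 1.20), S1-C8 is 1.88 Å long (1.07). The point at 99% of that stretch is not the path's end: its energy stands 14.0 kcal/mol above the minimum at the product end of the path. The calculation gives a reaction energy in electronic energy between the minima at the two ends of the path at B3LYP-D3(BJ)/def2-SVP in the gas phase that comes to -73.0 kcal/mol. This step's reaction energy is better taken from ωB97M-V/def2-TZVP, which on the same geometries gives -81.5 kcal/mol.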